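`c1ccc(C/[CH:8]=[CH:5]\[CH2:9][O:6][CH:2]=[CH2:7])cc1`

Two bonds carry this step: C7-C8 forms and O6-C9 breaks. The starting molecule is `c1ccc(C/[CH:8]=[CH:5]\[CH2:9][O:6][CH:2]=[CH2:7])cc1`, and what comes out is `c1ccc(C[C@@H:8]([CH2:7][CH:2]=[O:6])[CH:5]=[CH2:9])cc1`.

What else has to change in the drawing? C2-O6 rises to a double bond, which gives the aldehyde group of the product. C9-C5 rises to a double bond as well and becomes the terminal vinyl group. C7-C2 drops to a single bond. C5-C8 drops to a single bond, and C8 ends as the stereocentre that bears the benzyl group.

How are the reacting atoms arranged at the saddle point? C2, C7, C8, C5, C9 and O6 form a ring of six atoms there, and its shape is a chair. The phenyl ring lies outside this set of atoms and keeps its bonds as drawn.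

Where do the geometries come from? The saddle point and the minima on both sides of it were optimised at B3LYP-D3(BJ)/def2-SVP in the gas phase. Each of the other levels enters as a single point on those geometries.

How high is the barrier, and how far does its value depend on the level that is named with it? A convention is needed to begin with: the level is B3LYP-D3(BJ)/def2-SVP in the gas phase and the energies are given in electronic energy, unless something else is named; a barrier is counted from the reactant at its lowest located minimum.

What does going to the other levels do, taken one after another? As for the pair that differs in its basis set, set against B3LYP-D3(BJ)/def2-SVP, M06-2X/6-31G(d)//B3LYP-D3(BJ)/def2-SVP raises the barrier, counted from the reactant at its lowest located minimum, by 5.0 kcal/mol, both in electronic energy in the gas phase. With the other basis set of that pair, set against B3LYP-D3(BJ)/def2-SVP, M06-2X/def2-TZVP//B3LYP-D3(BJ)/def2-SVP raises the barrier, counted from the reactant at its lowest located minimum, by 5.0 kcal/mol, both in electronic energy in the gas phase. For the remaining level, set against B3LYP-D3(BJ)/def2-SVP, PBE0-D3(BJ)/def2-SVP//B3LYP-D3(BJ)/def2-SVP raises the barrier, counted from the reactant at its lowest located minimum, by 2.8 kcal/mol, both in electronic energy in the gas phase.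

Which barriers stand behind these shifts? In the same order of levels, on the geometries optimised at B3LYP-D3(BJ)/def2-SVP, the saddle point's and those of the minima on both sides, the barrier in electronic energy above the reactant at its lowest located minimum in the gas phase comes to 29.0 kcal/mol at B3LYP-D3(BJ)/def2-SVP, 34.0 kcal/mol at M06-2X/6-31G(d), 34.0 kcal/mol at M06-2X/def2-TZVP and 31.7 kcal/mol at PBE0-D3(BJ)/def2-SVP.

What does the step give back once the aldehyde has been made? The geometry's own level yields a -16.4 kcal/mol reaction energy in electronic energy between the separate, relaxed molecules of the two sides at B3LYP-D3(BJ)/def2-SVP in the gas phase. Next in the order stands a -16.7 kcal/mol reaction energy in electronic energy between the separate, relaxed molecules of the two sides at M06-2X/6-31G(d)//B3LYP-D3(BJ)/def2-SVP in the gas phase. The single points then give a -15.1 kcal/mol reaction energy in electronic energy between the separate, relaxed molecules of the two sides at M06-2X/def2-TZVP//B3LYP-D3(BJ)/def2-SVP in the gas phase. The series closes with a -17.3 kcal/mol reaction energy in electronic energy between the separate, relaxed molecules of the two sides at PBE0-D3(BJ)/def2-SVP//B3LYP-D3(BJ)/def2-SVP in the gas phase.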